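What can be read off the drawing before anything is calculated? The step is written `O=C(O)c1cccc(Cc2ccc3c([CH:8]=[O:5])c[nH]c3c2)c1.CC1=C(C)N(C)[C:7]N1C.CO>>Cc1c(C)[n+](C)[c:7]([C@@H:8](c2c[nH]c3cc(Cc4cccc(C(=O)O)c4)ccc23)[O-:5])n1C.CO`. The drawing shows an addition of an N-heterocyclic carbene to an aldehyde, with methanol beside the oxygen. In the substrate C8 is the aldehyde carbon, double-bonded to O5 and joined to the nitrogen-containing ring of an indole. A methylene linker on the other ring of the indole carries a benzoic acid group. The tetramethylimidazolylidene has a five-membered ring with four methyl groups, two on nitrogen and two on carbon. C7 lies between its two nitrogens. Methanol stands on both sides with its bonds unchanged. Across the arrow C8-C7 forms and O5-C8 falls to a single bond, and the product carries a formal negative charge on O5 and a formal positive charge in the ring.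

What would one expect before any number? The forecaster was shown the structures, the changing bonds, the method and the questions, but no number. The forecaster reasoned that four donating substituents make the carbene a strong donor whose lone pair should attack readily. The forecaster argued that the indole nitrogen pushes electron density into the carbonyl and that this makes C8 a poor electrophile. It expected that conjugation to be partly lost at the transition state, which should raise the barrier above that of a simple aromatic aldehyde. The forecaster expected methanol to stabilise the growing charge on O5 in the gas phase. The forecaster concluded that the barrier should stay low, since the carbene is so strong a donor, but that it should exceed that of an activated aldehyde. A transition state neither very early nor very late should follow from the deactivated carbonyl and the nearly thermoneutral addition. The forecaster pictured the forming bond as substantially longer there than in the product.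

How far apart do C8 and C7 lie at the transition state? The computed structure shows C8-C7 of length 2.10 Å at the saddle, set beside C8-C7 measuring 1.53 Å at the path's product end. The blind forecast of 2.00 Å for C8-C7 at the saddle is 0.10 Å shorter than the calculated value.

What has to be known next is how much bond that distance stands for. The bond orders are of Wiberg's kind, computed with GFN2-xTB. The computation finds a bond order of 0.37 for C8-C7 in the transition structure and a bond order of 1.56 for O5-C8.

How high, then, is the barrier? The measure is gas-phase electronic energy, from the reactant-side minimum; in that minimum the molecules form one complex. Coordinates and energies were computed with the neural network potential OrbMol v2. The potential imitates ωB97M-V with def2-TZVPD. A small network taught on like steps at the potential's target DFT level adjusted the electronic energies and left the geometries unchanged. This step carries a 10.8 kcal/mol barrier. The blind forecast of 9.0 kcal/mol for the barrier lies 1.8 kcal/mol under the calculated value. The barrier starts from a single arrangement and conformer of the partners, and a lower one is not ruled out.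

And where does the product lie in energy? The step closes with a reaction energy of -4.2 kcal/mol from start to end of the path, where the products lie together as one complex. At this level, and measured from the reactant complex, the addition runs further downhill than the nearly thermoneutral step that the forecaster expected. A hydrogen bond that is not drawn joins a hydroxyl hydrogen of the methanol to O5 at all three points.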